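`Cl/[CH:8]=[CH:2]/[CH:9]=[CH2:6].FC(F)[CH:4]=[O:3]`

Let us begin at the board with the ring of six atoms in which the bonds change: C8, C2, C9 and C6 from the diene, then O3 and C4 from the carbonyl partner, all labelled in `Cl/[CH:8]=[CH:2]/[CH:9]=[CH2:6].FC(F)[CH:4]=[O:3]>>FC(F)[C@H:4]1[C@@H:8](Cl)[CH:2]=[CH:9][CH2:6][O:3]1`. The diene is `[CH2:6]=[CH:9]/[CH:2]=[CH:8]/Cl`, with its chlorine on C8 and a methylene end at C6. The partner is `[O:3]=[CH:4]C(F)F`, and its difluoromethyl group stands on C4. Two bonds form, C8-C4 and C6-O3, and they close the new ring. C2-C9 rises to a double bond. C8-C2, C9-C6 and C4-O3 each drop to a single bond. The step drawn here, read from left to right, is a hetero-Diels-Alder reaction of a diene with a heterodienophile. The saddle point we have in front of us is the endo one.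

Now, which number do we write down when somebody asks for the barrier? What happens to it when we change the kind of energy, then the level, then the medium? We need a convention before anything else: unless something else is named, an energy here is an electronic energy at ωB97M-V/def2-TZVP on geometries from B3LYP-D3(BJ)/def2-SVP in the gas phase and a barrier is counted from the separated molecules. On that footing, our starting value is a 22.9 kcal/mol barrier at ωB97M-V/def2-TZVP//B3LYP-D3(BJ)/def2-SVP in the gas phase, in electronic energy, above the separated molecules.

Let us walk through the kinds of energy, one at a time. The first stop is a 25.0 kcal/mol barrier at ωB97M-V/def2-TZVP//B3LYP-D3(BJ)/def2-SVP in the gas phase, in electronic energy with zero-point energy, above the separated molecules. The enthalpy of activation is the enthalpy of the saddle point minus the enthalpy of the separated molecules. For our step, that quantity appears as a 23.9 kcal/mol barrier at ωB97M-V/def2-TZVP//B3LYP-D3(BJ)/def2-SVP in the gas phase, in enthalpy, above the separated molecules. Moving on to free energy, we write a 38.8 kcal/mol barrier at ωB97M-V/def2-TZVP//B3LYP-D3(BJ)/def2-SVP in the gas phase, in free energy (harmonic, 1 atm), above the separated molecules. With the low modes treated after Grimme, the board shows a 39.1 kcal/mol barrier at ωB97M-V/def2-TZVP//B3LYP-D3(BJ)/def2-SVP in the gas phase, in free energy (low modes after Grimme, 1 atm), above the separated molecules. Changing the standard state brings us to a 36.9 kcal/mol barrier at ωB97M-V/def2-TZVP//B3LYP-D3(BJ)/def2-SVP in the gas phase, in free energy (harmonic, 1 M), above the separated molecules. Both changes at once give a 37.2 kcal/mol barrier at ωB97M-V/def2-TZVP//B3LYP-D3(BJ)/def2-SVP in the gas phase, in free energy (low modes after Grimme, 1 M), above the separated molecules.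

Back to electronic energy, and we keep the geometries while we change the method. One set of structures, the saddle point and the minima on both sides as optimised at B3LYP-D3(BJ)/def2-SVP, gives a barrier in electronic energy above the separated molecules in the gas phase of 15.9 kcal/mol at B3LYP-D3(BJ)/def2-SVP, 20.4 kcal/mol at M06-2X/6-311+G(d,p), 22.6 kcal/mol at M06-2X/def2-TZVP, 25.3 kcal/mol at ωB97X-D/def2-TZVP and 22.9 kcal/mol at ωB97M-V/def2-TZVP. Let us read these values one by one against the level of the geometries. Set against B3LYP-D3(BJ)/def2-SVP, M06-2X/6-311+G(d,p)//B3LYP-D3(BJ)/def2-SVP raises the barrier, counted from the separated molecules, by 4.5 kcal/mol; both barriers are in electronic energy in the gas phase. Next on the board, set against B3LYP-D3(BJ)/def2-SVP, M06-2X/def2-TZVP//B3LYP-D3(BJ)/def2-SVP raises the barrier, counted from the separated molecules, by 6.7 kcal/mol; both barriers are in electronic energy in the gas phase. And for the remaining entry, set against B3LYP-D3(BJ)/def2-SVP, ωB97X-D/def2-TZVP//B3LYP-D3(BJ)/def2-SVP raises the barrier, counted from the separated molecules, by 9.4 kcal/mol; both barriers are in electronic energy in the gas phase.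

One change remains, and we take its cases in turn. To start, at B3LYP-D3(BJ)/def2-SVP, in electronic energy, a conductor-like polarizable continuum model of acetonitrile in place of the gas phase moves the barrier, counted from the separated molecules, by 0.1 kcal/mol: the two values count as about the same. With the second model of that medium, at B3LYP-D3(BJ)/def2-SVP, in electronic energy, the SMD (solvation model based on density) continuum model of acetonitrile in place of the gas phase moves the barrier, counted from the separated molecules, by 0.4 kcal/mol: the two values count as about the same. Now for the other solvent: at B3LYP-D3(BJ)/def2-SVP, in electronic energy, a conductor-like polarizable continuum model of toluene in place of the gas phase moves the barrier, counted from the separated molecules, by 0.1 kcal/mol: the two values count as about the same. Its second model finishes the round: at B3LYP-D3(BJ)/def2-SVP, in electronic energy, the SMD (solvation model based on density) continuum model of toluene in place of the gas phase moves the barrier, counted from the separated molecules, by 0.1 kcal/mol: the two values count as about the same.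

Where does the step lead, once the ring is closed? The path shows a -25.9 kcal/mol reaction energy at B3LYP-D3(BJ)/def2-SVP in the gas phase, in electronic energy, between the minima at the two ends of the path. The step ends with a -27.5 kcal/mol reaction energy at ωB97M-V/def2-TZVP//B3LYP-D3(BJ)/def2-SVP in the gas phase, in electronic energy, between the minima at the two ends of the path.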